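In `CC(C)(C)O[C:5]([S:1][CH2:8][CH:6]=[CH2:4])=[CH2:7]` the sulfur S1 carries two groups. One is an allyl chain, attached through the methylene C8 and ending in the terminal alkene carbon C4. The other is the carbon C5, which bears a tert-butoxy group and a terminal methylene, C7. The product `CC(C)(C)O[C:5](=[S:1])[CH2:7][CH2:4][CH:6]=[CH2:8]` keeps the tert-butoxy group on C5. On the way, C7-C4 forms and S1-C8 breaks. C5-S1 rises to a double bond and C7-C5 drops to a single bond. In the allyl part, C8-C6 rises to a double bond and C6-C4 drops to a single bond. The reacting atoms form a ring of six atoms at the transition state, in the boat shape.

The forecaster reasoned that the alkoxy group on the carbon next to sulfur should ease the shift. It reasoned that the weak bond from sulfur to the allyl carbon should help as well. The boat arrangement was expected to cost some energy through eclipsing. For the reaction energy, the forecaster argued that the new double bond to sulfur would be weak, so that the gain should be limited. It thought that a strong carbon-carbon bond would replace a weak one, so that the product should still lie below the reactant.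

A convention comes before any energy: what follows is electronic energy at ωB97M-V/def2-TZVP on geometries from B3LYP-D3(BJ)/def2-SVP in the gas phase wherever nothing else is named, with each barrier counted from the reactant at its lowest located minimum. For this saddle point the calculation finds a 27.6 kcal/mol barrier in electronic energy above the reactant at its lowest located minimum at ωB97M-V/def2-TZVP//B3LYP-D3(BJ)/def2-SVP in the gas phase. On the height of the climb, the blind forecast of 31.0 kcal/mol for the barrier in electronic energy above the reactant at its lowest located minimum at ωB97M-V/def2-TZVP//B3LYP-D3(BJ)/def2-SVP in the gas phase lies 3.4 kcal/mol over the calculated value. The blind forecast of -9.0 kcal/mol for the reaction energy in electronic energy between the separate, relaxed molecules of the two sides at ωB97M-V/def2-TZVP//B3LYP-D3(BJ)/def2-SVP in the gas phase lies 7.6 kcal/mol over the calculated value.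

The kind of energy is varied next. With the vibrational ground level included, the same saddle point has a 27.2 kcal/mol barrier in electronic energy with zero-point energy above the reactant at its lowest located minimum at ωB97M-V/def2-TZVP//B3LYP-D3(BJ)/def2-SVP in the gas phase. The enthalpy of activation is the difference in heat content between the saddle point and the reactant, thermal terms included. Here it comes out as a 26.6 kcal/mol barrier in enthalpy above the reactant at its lowest located minimum at ωB97M-V/def2-TZVP//B3LYP-D3(BJ)/def2-SVP in the gas phase. The next kind yields a 28.1 kcal/mol barrier in free energy (harmonic, 1 atm) above the reactant at its lowest located minimum at ωB97M-V/def2-TZVP//B3LYP-D3(BJ)/def2-SVP in the gas phase. As for the treatment of the low modes, going from electronic energy to free energy (low modes after Grimme, 1 atm) at B3LYP-D3(BJ)/def2-SVP in the gas phase moves the barrier, counted from the reactant at its lowest located minimum, by 0.2 kcal/mol, which counts as about the same. The other standard state leaves a 28.1 kcal/mol barrier in free energy (harmonic, 1 M) above the reactant at its lowest located minimum at ωB97M-V/def2-TZVP//B3LYP-D3(BJ)/def2-SVP in the gas phase.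

The starting point of the count remains, and counting from the end of the path itself yields a 26.7 kcal/mol barrier in electronic energy above the minimum at the reactant end of the path at ωB97M-V/def2-TZVP//B3LYP-D3(BJ)/def2-SVP in the gas phase.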